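`[H]/N=[C:5]1/C[C:7](N)=[N:1][O:3]1`

I start with the ring in which the bonds change. Four atoms make it up at the saddle point: N1, C7, O3 and C5. Everything that happens in this step happens among them.

Now the starting structure, `[H]/N=[C:5]1/C[C:7](N)=[N:1][O:3]1`. I read off a five-membered ring. O3 is bonded to N1 and to C5. N1 is doubly bonded to C7, and C7 carries an amino group. A methylene carbon links C7 and C5. C5 also carries the imine group outside the ring.

The product is `[H]/N=[C:5]1/C[C:7]2(N)[N:1]1[O:3]2`. Which bonds must differ? C5-N1 forms. C7-O3 forms. C5-O3 breaks. C7-N1 drops to a single bond. The bond between N1 and O3 stays as drawn. So O3 leaves C5 and lands on C7, while N1 takes its place at C5. I check the product. N1, O3 and C7 now share a three-membered ring. N1, C5, the methylene carbon and C7 share a second small ring, fused to it along C7-N1. Good, the bookkeeping closes.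

The saddle point and the minima on both sides were optimised at B3LYP-D3(BJ)/def2-SVP. The other levels are single points on those geometries. Before any energy I fix the convention: energies are given in electronic energy at B3LYP-D3(BJ)/def2-SVP in the gas phase, unless something else is named, and a barrier is counted from the minimum at the reactant end of the path.

How high is the barrier for this swap? And how does the number differ from one level to another? I take the barriers before anything else. In the calculation, with the saddle point and the minima on both sides kept as optimised at B3LYP-D3(BJ)/def2-SVP, the barrier in electronic energy above the minimum at the reactant end of the path in the gas phase comes to 93.2 kcal/mol at B3LYP-D3(BJ)/def2-SVP, 92.6 kcal/mol at B3LYP/def2-SVP, 92.0 kcal/mol at M06-2X/def2-TZVP and 90.0 kcal/mol at ωB97M-V/def2-TZVP.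

Next question: where does the product lie against the reactant? At the geometry's own level the computed result is a reaction energy of 47.0 kcal/mol in electronic energy between the minima at the two ends of the path at B3LYP-D3(BJ)/def2-SVP in the gas phase. Leaving out the dispersion term I find a reaction energy of 46.6 kcal/mol in electronic energy between the minima at the two ends of the path at B3LYP/def2-SVP//B3LYP-D3(BJ)/def2-SVP in the gas phase. The next level yields a reaction energy of 42.8 kcal/mol in electronic energy between the minima at the two ends of the path at M06-2X/def2-TZVP//B3LYP-D3(BJ)/def2-SVP in the gas phase. The fourth one has a reaction energy of 42.7 kcal/mol in electronic energy between the minima at the two ends of the path at ωB97M-V/def2-TZVP//B3LYP-D3(BJ)/def2-SVP in the gas phase.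

Now the shifts of the barrier, in the same order of levels. I begin with the level that shares the basis set: set against B3LYP-D3(BJ)/def2-SVP, B3LYP/def2-SVP//B3LYP-D3(BJ)/def2-SVP moves the barrier, counted from the minimum at the reactant end of the path, by 0.6 kcal/mol, which counts as about the same, both in electronic energy in the gas phase. I move on to the next level: set against B3LYP-D3(BJ)/def2-SVP, M06-2X/def2-TZVP//B3LYP-D3(BJ)/def2-SVP lowers the barrier, counted from the minimum at the reactant end of the path, by 1.3 kcal/mol, both in electronic energy in the gas phase. One level is left: set against B3LYP-D3(BJ)/def2-SVP, ωB97M-V/def2-TZVP//B3LYP-D3(BJ)/def2-SVP lowers the barrier, counted from the minimum at the reactant end of the path, by 3.2 kcal/mol, both in electronic energy in the gas phase.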